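A: Look at what sits on the reacting carbons in `CO/[CH:2]=[CH:4]/CCC/[CH:5]=[CH:9]/[CH:3]=[CH:7]/F>>CO[C@@H:2]1[C@H:4]2CCC[C@H:5]2[CH:9]=[CH:3][C@H:7]1F`: the methoxy group on C2, the fluorine on C7, and a chain of three methylene carbons between C4 and C5.

B: Which bonds does the drawing change?

A: C5-C4 and C7-C2 are the new bonds. C4-C2 drops to a single bond, C5-C9 drops to a single bond, C3-C7 drops to a single bond, and C9-C3 rises to a double bond.

B: And the rings?

A: The product carries a six-membered ring fused to a five-membered ring. At the saddle point the fusion is cis.

A: The step drawn here, read from left to right, is an intramolecular Diels-Alder reaction.

B: What would one expect of the barrier from the structures alone?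

A: The forecaster reasoned that the methoxy group would make the C2 end electron-rich. It thought the fluorine would be mildly withdrawing, and it concluded that neither end would strongly activate the other. The forecaster argued that the tether would remove the cost of bringing two molecules together. It expected a nonideal approach angle to offset part of that gain.

B: And the overall energy?

A: The forecaster reasoned that trading two pi bonds for two sigma bonds should be strongly exothermic. It expected the new five-membered ring and the lost conjugation at C2 to cost a little.

B: How high does the climb come out?

A: The level is ωB97M-V/def2-TZVP//B3LYP-D3(BJ)/def2-SVP in the gas phase, the energies are given in electronic energy and a barrier is counted from the reactant at its lowest located minimum, unless something else is named. The calculation gives a 33.7 kcal/mol barrier above the reactant at its lowest located minimum, in electronic energy at ωB97M-V/def2-TZVP//B3LYP-D3(BJ)/def2-SVP in the gas phase. The blind forecast of 24.0 kcal/mol for the barrier in electronic energy above the reactant at its lowest located minimum at ωB97M-V/def2-TZVP//B3LYP-D3(BJ)/def2-SVP in the gas phase came out 9.7 kcal/mol too low.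

B: What do other levels give on the same geometries?

A: With the saddle point and the minima on both sides kept as optimised at B3LYP-D3(BJ)/def2-SVP, the barrier in electronic energy above the reactant at its lowest located minimum in the gas phase comes to 27.9 kcal/mol at B3LYP-D3(BJ)/def2-SVP, 33.1 kcal/mol at B3LYP/6-31G(d), 31.4 kcal/mol at B3LYP-D3(BJ)/def2-TZVP and 33.7 kcal/mol at ωB97M-V/def2-TZVP.

B: And measured against the level of the geometries themselves?

A: With B3LYP-D3(BJ)/def2-SVP as the reference, B3LYP/6-31G(d)//B3LYP-D3(BJ)/def2-SVP gives a barrier, counted from the reactant at its lowest located minimum, that is 5.2 kcal/mol higher, in electronic energy in the gas phase. With B3LYP-D3(BJ)/def2-SVP as the reference, B3LYP-D3(BJ)/def2-TZVP//B3LYP-D3(BJ)/def2-SVP gives a barrier, counted from the reactant at its lowest located minimum, that is 3.5 kcal/mol higher, in electronic energy in the gas phase.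

B: What does a continuum medium do to the barrier?

A: Going from the gas phase to a conductor-like polarizable continuum model of acetonitrile at B3LYP-D3(BJ)/def2-SVP, in electronic energy, moves the barrier, counted from the reactant at its lowest located minimum, by 0.7 kcal/mol: the two values count as about the same. Going from the gas phase to the SMD (solvation model based on density) continuum model of acetonitrile at B3LYP-D3(BJ)/def2-SVP, in electronic energy, moves the barrier, counted from the reactant at its lowest located minimum, by 0.5 kcal/mol: the two values count as about the same.

B: And the second solvent, with both models?

A: Going from the gas phase to a conductor-like polarizable continuum model of toluene at B3LYP-D3(BJ)/def2-SVP, in electronic energy, moves the barrier, counted from the reactant at its lowest located minimum, by 0.4 kcal/mol: the two values count as about the same. Going from the gas phase to the SMD (solvation model based on density) continuum model of toluene at B3LYP-D3(BJ)/def2-SVP, in electronic energy, moves the barrier, counted from the reactant at its lowest located minimum, by 0.3 kcal/mol: the two values count as about the same.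

B: Where does the step lead?

A: The path has a reaction energy of -40.2 kcal/mol between the minima at the two ends of the path, in electronic energy at ωB97M-V/def2-TZVP//B3LYP-D3(BJ)/def2-SVP in the gas phase. The same path shows a reaction energy of -35.0 kcal/mol between the minima at the two ends of the path, in electronic energy at B3LYP-D3(BJ)/def2-SVP in the gas phase. The step ends with a reaction energy of -35.7 kcal/mol between the reactant and the product, each at its lowest located minimum, in electronic energy at ωB97M-V/def2-TZVP//B3LYP-D3(BJ)/def2-SVP in the gas phase. The blind forecast of -37.0 kcal/mol for the reaction energy in electronic energy between the reactant and the product, each at its lowest located minimum at ωB97M-V/def2-TZVP//B3LYP-D3(BJ)/def2-SVP in the gas phase came out 1.3 kcal/mol too low, which counts as a hit.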